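`[n:4]1[cH:3][cH:6][n:2]([CH3:1])[cH:7]1`

Let us start with the bonds. C1-N2 breaks and C1-C7 forms: the methyl carbon C1 leaves the ring nitrogen N2 and ends up on the neighbouring ring carbon C7. We draw the reactant `[n:4]1[cH:3][cH:6][n:2]([CH3:1])[cH:7]1` on the left and the product `[N:4]1=[CH:3][CH:6]=[N:2][CH:7]1[CH3:1]` on the right. Both are five-membered rings with two nitrogens, and C7 lies between N2 and N4 in each.

Now we read the drawings for what the rest of the ring does. In the product C7 carries the methyl group and its hydrogen, with single bonds to its two nitrogen neighbours. N2-C6 rises to a double bond, and C3-N4 rises to a double bond as well. The carbons C6 and C3 are joined by a single bond in the product as drawn.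

The saddle point and the minima on both sides of it are optimised at B3LYP-D3(BJ)/def2-SVP, and the other two levels are single points on those structures. Two questions go on the board. How high is the climb for moving a methyl group from N2 to C7? And how does the number differ when we change the level?

Before any energy we fix our convention: unless something else is named, an energy here is an electronic energy at B3LYP-D3(BJ)/def2-SVP in the gas phase, and a barrier is counted from the minimum at the reactant end of the path.

For the climb itself, keeping the structures of the saddle point and of the minima on both sides as B3LYP-D3(BJ)/def2-SVP gave them, the barrier in electronic energy above the minimum at the reactant end of the path in the gas phase is 63.8 kcal/mol at B3LYP-D3(BJ)/def2-SVP, 61.0 kcal/mol at M06-2X/def2-TZVP and 60.2 kcal/mol at ωB97M-V/def2-TZVP.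

Then the energy of the product end of the path. At the geometry's own level we find a reaction energy of 14.1 kcal/mol in electronic energy between the minima at the two ends of the path at B3LYP-D3(BJ)/def2-SVP in the gas phase. Next to it we write a reaction energy of 13.6 kcal/mol in electronic energy between the minima at the two ends of the path at M06-2X/def2-TZVP//B3LYP-D3(BJ)/def2-SVP in the gas phase. The third entry is a reaction energy of 10.8 kcal/mol in electronic energy between the minima at the two ends of the path at ωB97M-V/def2-TZVP//B3LYP-D3(BJ)/def2-SVP in the gas phase.

Finally the shifts of the barrier against the geometry's own level, in the same order. In electronic energy in the gas phase, the change from B3LYP-D3(BJ)/def2-SVP to M06-2X/def2-TZVP//B3LYP-D3(BJ)/def2-SVP lowers the barrier, counted from the minimum at the reactant end of the path, by 2.9 kcal/mol. In electronic energy in the gas phase, the change from B3LYP-D3(BJ)/def2-SVP to ωB97M-V/def2-TZVP//B3LYP-D3(BJ)/def2-SVP lowers the barrier, counted from the minimum at the reactant end of the path, by 3.6 kcal/mol.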